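The reaction as drawn is `Cl[C:8]1=[CH:9]CC[CH:7]=[CH:3]1.CCOC(=O)[C:6]#[C:4]C(F)(F)F>>CCOC(=O)[C:6]1=[C:4](C(F)(F)F)[C@@H:7]2CC[C@H:9]1[C:8](Cl)=[CH:3]2`. In the ring of the first reactant, C9 and C7 each bear one hydrogen and are joined through two methylene groups. Chlorine sits on C8, next to C9, and C3 lies between C8 and C7. In the second reactant, the triple bond C6-C4 carries the ethyl ester group on C6 and the trifluoromethyl group on C4. Comparing the two sides of the arrow, C9-C6 and C7-C4 are new bonds, C8-C3 rises to a double bond, C9-C8 and C3-C7 drop to single bonds, and C6-C4 ends as a double bond.

The step drawn here, read from left to right, is a Diels-Alder reaction with an alkyne as the dienophile. Turning an acyl group about its bond to the alkyne carbon can give more than one saddle point, and only one of them is given here, so its barrier is not shown to be the lowest; in a check of twelve reactions of ester and ketone alkynes (b3lyp-d3bj with def2-svp, three starts each, one group turned) two or three were found, the next about as high as the lowest on ten.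

From these structures, one would expect the ester and trifluoromethyl groups to pull density from the triple bond. The forecaster reasoned that this would tighten its interaction with the diene. It argued that the ring would hold the diene ready and spare a conformational penalty. The chlorine on C8 was thought to perturb the orbital coefficients slightly. The forecaster concluded that the barrier would lie below that of an unactivated diene and alkyne; it reasoned that two strong pi bonds would still need distorting. For the energy of reaction, the forecaster reasoned that two pi bonds would be traded for two sigma bonds. It assumed that the rigid bicyclic product would pay little for its ring fusion. It expected a negative reaction energy, and it expected an alkyne to release more than an alkene would.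

Energies come next, and energies are given in electronic energy at ωB97M-V/def2-TZVP//B3LYP-D3(BJ)/def2-SVP in the gas phase and a barrier is counted from the separated molecules, unless something else is named. The calculation gives the step an 11.8 kcal/mol barrier in electronic energy above the separated molecules at ωB97M-V/def2-TZVP//B3LYP-D3(BJ)/def2-SVP in the gas phase. The blind forecast of 20.0 kcal/mol for the barrier in electronic energy above the separated molecules at ωB97M-V/def2-TZVP//B3LYP-D3(BJ)/def2-SVP in the gas phase lies 8.2 kcal/mol over the calculated value.

Zero-point energy is the vibrational energy that a molecule keeps even at absolute zero, a term that bare electronic energy leaves out. With that term, the step carries a 13.0 kcal/mol barrier in electronic energy with zero-point energy above the separated molecules at ωB97M-V/def2-TZVP//B3LYP-D3(BJ)/def2-SVP in the gas phase. The next kind of energy brings a 12.6 kcal/mol barrier in enthalpy above the separated molecules at ωB97M-V/def2-TZVP//B3LYP-D3(BJ)/def2-SVP in the gas phase. Passing to free energy, the step faces a 27.7 kcal/mol barrier in free energy (harmonic, 1 atm) above the separated molecules at ωB97M-V/def2-TZVP//B3LYP-D3(BJ)/def2-SVP in the gas phase. The treatment of the low modes brings a 28.1 kcal/mol barrier in free energy (low modes after Grimme, 1 atm) above the separated molecules at ωB97M-V/def2-TZVP//B3LYP-D3(BJ)/def2-SVP in the gas phase. The standard state comes next, with a 25.8 kcal/mol barrier in free energy (harmonic, 1 M) above the separated molecules at ωB97M-V/def2-TZVP//B3LYP-D3(BJ)/def2-SVP in the gas phase. With both choices applied, the step faces a 26.2 kcal/mol barrier in free energy (low modes after Grimme, 1 M) above the separated molecules at ωB97M-V/def2-TZVP//B3LYP-D3(BJ)/def2-SVP in the gas phase.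

Turning to the level of theory, one set of structures, the saddle point and the minima on both sides as optimised at B3LYP-D3(BJ)/def2-SVP, gives a barrier in electronic energy above the separated molecules in the gas phase of 4.2 kcal/mol at B3LYP-D3(BJ)/def2-SVP, 8.6 kcal/mol at M06-2X/6-31G(d), 9.7 kcal/mol at ωB97X-D/def2-SVP and 11.8 kcal/mol at ωB97M-V/def2-TZVP. Taken one at a time, with B3LYP-D3(BJ)/def2-SVP as the reference, M06-2X/6-31G(d)//B3LYP-D3(BJ)/def2-SVP gives a barrier, counted from the separated molecules, that is 4.4 kcal/mol higher, in electronic energy in the gas phase. In the same comparison, with B3LYP-D3(BJ)/def2-SVP as the reference, ωB97X-D/def2-SVP//B3LYP-D3(BJ)/def2-SVP gives a barrier, counted from the separated molecules, that is 5.5 kcal/mol higher, in electronic energy in the gas phase.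

Solvent enters last, and at B3LYP-D3(BJ)/def2-SVP, in electronic energy, a conductor-like polarizable continuum model of acetonitrile in place of the gas phase moves the barrier, counted from the separated molecules, by 0.1 kcal/mol: the two values count as about the same. With the second acetonitrile model, at B3LYP-D3(BJ)/def2-SVP, in electronic energy, the SMD (solvation model based on density) continuum model of acetonitrile in place of the gas phase moves the barrier, counted from the separated molecules, by 0.6 kcal/mol: the two values count as about the same. For toluene, at B3LYP-D3(BJ)/def2-SVP, in electronic energy, a conductor-like polarizable continuum model of toluene in place of the gas phase moves the barrier, counted from the separated molecules, by 0.1 kcal/mol: the two values count as about the same. The other toluene model completes the series: at B3LYP-D3(BJ)/def2-SVP, in electronic energy, the SMD (solvation model based on density) continuum model of toluene in place of the gas phase raises the barrier, counted from the separated molecules, by 1.5 kcal/mol.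

The step has a reaction energy that comes to -55.5 kcal/mol in electronic energy between the minima at the two ends of the path at ωB97M-V/def2-TZVP//B3LYP-D3(BJ)/def2-SVP in the gas phase. It also has a reaction energy that comes to -52.6 kcal/mol in electronic energy between the minima at the two ends of the path at B3LYP-D3(BJ)/def2-SVP in the gas phase. It has, finally, a reaction energy that comes to -63.1 kcal/mol in electronic energy between the separate, relaxed molecules of the two sides at ωB97M-V/def2-TZVP//B3LYP-D3(BJ)/def2-SVP in the gas phase. The blind forecast of -43.0 kcal/mol for the reaction energy in electronic energy between the separate, relaxed molecules of the two sides at ωB97M-V/def2-TZVP//B3LYP-D3(BJ)/def2-SVP in the gas phase lies 20.1 kcal/mol over the calculated value.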